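I start with what the forecaster had. It had the structures, the bonds that change, the level and the medium. It had no number from the calculation, neither an energy nor a length. I will read the same drawing and commit to each step as I go.

The step as drawn is `c1ccc([N-:4][N+:2]#[CH:6])cc1.C[CH:8]=[CH2:1]>>C[C@H:8]1[N:4](c2ccccc2)[N:2]=[CH:6][CH2:1]1`. As drawn, from left to right, this step is a 1,3-dipolar cycloaddition of a nitrile imine to an alkene. Partner A is `[CH:6]#[N+:2][N-:4]c1ccccc1`, which bears N2, N4 and C6, and partner B is `[CH2:1]=[CH:8]C`, which bears C1 and C8.

I read partner A along its chain. A phenyl ring stands on N4. N4 carries the formal negative charge and N2 the formal positive charge. N2 is triply bonded to C6, and C6 bears one hydrogen. Partner B is short. C8 carries the methyl group and is double-bonded to C1, the terminal carbon. Now the product. N4 keeps its phenyl ring and C8 keeps its methyl group. Two bonds form, C6-C1 and N4-C8. That closes a ring of five atoms: N4, N2, C6, C1 and C8. C1-C8 drops to a single bond. C6-N2 is drawn triple on the left and double on the right. That settles the drawing.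

Now the forecaster's line of thought. The forecaster reasoned that partner A would be a high-energy molecule, quick to react. It thought the phenyl ring on N4 would spread the charge and steady partner A. That should lift the barrier somewhat. The forecaster inferred a barrier height above the complex of the two partners from these two thoughts.

Then the two new bonds. The forecaster argued that C6 would be the more strongly interacting end of partner A. It expected C1 to have the larger orbital coefficient and the freer approach. It reasoned that the methyl group on C8 would resist the approach of N4. C6-C1 should then be the shorter forming bond at the saddle point, and N4-C8 should be noticeably longer. The forecaster concluded that the transition state would be early on the way to the ring.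

Now the calculation, one item at a time. I begin with the shape of the path. The path runs in one stage.

Next, the geometry of the saddle point. The optimised structure has C6-C1 at 2.30 Å at the transition state. The forecast of 2.20 Å for C6-C1 was 0.10 Å too short, which counts as a hit. I turn to the other new bond. The same structure has N4-C8 at 2.57 Å. The forecast of 2.55 Å for N4-C8 was 0.02 Å too short, which counts as a hit. I want the end point for scale. The closed ring shows C6-C1 at 1.51 Å at the product end of the path and N4-C8 at 1.48 Å.

Lengths are settled, so I go on to bond orders. The charges are IAO charges and the bond orders are of Wiberg's kind, in the IAO basis, at B3LYP-D3(BJ)/def2-SVP. How far have the new bonds come? The saddle point carries a bond order of 0.26 for C6-C1 at the transition state and a bond order of 0.16 for N4-C8. The bonds already present stand at a bond order of 2.13 for C6-N2, a bond order of 1.70 for C1-C8 and a bond order of 1.41 for N2-N4. C6-C1 has made 26% of its change in bond order, and N4-C8 has made 17% of its change in bond order. On average the two forming bonds stand at 21% of their change in bond order. The blind forecast that the transition state would be early holds: the saddle point is early.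

Now the energy. The level is ωB97M-V/def2-TZVP//B3LYP-D3(BJ)/def2-SVP in the gas phase, the energies are given in electronic energy and a barrier is counted from the complex of the two partners, unless something else is named. What does it cost to bend the partners into shape? The electronic distortion energy of partner A at B3LYP-D3(BJ)/def2-SVP in the gas phase, 10.0 kcal/mol, is larger than that of partner B, 2.7 kcal/mol. Against that cost stands an electronic interaction energy of -10.5 kcal/mol between the two distorted partners at the transition state at B3LYP-D3(BJ)/def2-SVP in the gas phase.

Orbitals next. The calculation places the HOMO of partner A at -5.9 eV at B3LYP-D3(BJ)/def2-SVP and the LUMO of partner A at -1.5 eV at B3LYP-D3(BJ)/def2-SVP. For partner B it places the HOMO of partner B at -7.0 eV at B3LYP-D3(BJ)/def2-SVP and the LUMO of partner B at 0.4 eV at B3LYP-D3(BJ)/def2-SVP. The gap from the HOMO of partner A to the LUMO of partner B at B3LYP-D3(BJ)/def2-SVP, 6.3 eV, is larger than the gap from the HOMO of partner B to the LUMO of partner A at B3LYP-D3(BJ)/def2-SVP, 5.5 eV.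

One item remains, the height of the climb itself. With the saddle point and the minima on both sides kept as optimised at B3LYP-D3(BJ)/def2-SVP, the barrier in electronic energy above the complex of the two partners in the gas phase comes to 7.4 kcal/mol at B3LYP-D3(BJ)/def2-SVP, 7.2 kcal/mol at B3LYP/6-31G(d), 11.3 kcal/mol at M06-2X/def2-TZVP, 10.2 kcal/mol at ωB97X-D/def2-SVP and 10.3 kcal/mol at ωB97M-V/def2-TZVP. The blind forecast of 12.5 kcal/mol for the barrier in electronic energy above the complex of the two partners at ωB97M-V/def2-TZVP//B3LYP-D3(BJ)/def2-SVP in the gas phase was 2.2 kcal/mol too high.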